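When the azide `CN=[N+]=[N-]` meets the alkyne `C#CCc1cccc([N+](=O)[O-])c1`, which alkyne carbon ends up bonded to the nitrogen that carries the methyl group?

The labels set out the fork. In `C[N:6]=[N+:9]=[N-:1]`, N6 bears the methyl group, N9 stands in the middle of the chain and N1 is its terminal nitrogen. In `O=[N+]([O-])c1cccc(C[C:5]#[CH:3])c1`, C5 bears the methylene link to the nitro-substituted benzene ring, and C3 is the alkyne carbon that carries hydrogen.

One way of joining them is drawn as `C[N:6]=[N+:9]=[N-:1].O=[N+]([O-])c1cccc(C[C:5]#[CH:3])c1>>C[n:6]1[n:9][n:1][cH:3][c:5]1Cc1cccc([N+](=O)[O-])c1`. Here N6-C5 and N1-C3 form, and the product `C[n:6]1[n:9][n:1][cH:3][c:5]1Cc1cccc([N+](=O)[O-])c1` has its two substituted ring atoms, N6 and C5, bonded to each other. This is the substituted carbon at substituted nitrogen path.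

The other way is drawn as `C[N:6]=[N+:9]=[N-:1].O=[N+]([O-])c1cccc(C[C:5]#[CH:3])c1>>C[n:6]1[n:9][n:1][c:5](Cc2cccc([N+](=O)[O-])c2)[cH:3]1`. Here N6-C3 and N1-C5 form, and in the product `C[n:6]1[cH:3][c:5](Cc2cccc([N+](=O)[O-])c2)[n:1][n:9]1` the methylene link stands on a carbon bonded to N1. This is the substituted carbon at terminal nitrogen path. On each path, the reacting atoms form a ring of five atoms at the transition state. Two questions are open: how far has each pair of new bonds come at its transition state, and which path has the lower barrier?

Take the bonds to begin with. For this question and the ones behind it, bond orders are Wiberg bond orders in the IAO basis and charges are IAO charges, at B3LYP-D3(BJ)/def2-SVP. The two forming bonds have made 23% of their change in bond order on average at the transition state of the substituted carbon at substituted nitrogen path, and at the transition state of the substituted carbon at substituted nitrogen path, N1-C3 and N6-C5 are about equally far along. On the rival path, the two forming bonds have made 21% of their change in bond order on average at the transition state of the substituted carbon at terminal nitrogen path, and N6-C3 and N1-C5 are about equally far along at the transition state of the substituted carbon at terminal nitrogen path.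

Now the heights of the two transition states. What follows is electronic energy at ωB97M-V/def2-TZVP on geometries from B3LYP-D3(BJ)/def2-SVP in the gas phase, with each barrier counted from the separated molecules, wherever nothing else is named. In the calculation, from the substituted carbon at substituted nitrogen path to the substituted carbon at terminal nitrogen path the barrier in electronic energy above the separated molecules at ωB97M-V/def2-TZVP//B3LYP-D3(BJ)/def2-SVP in the gas phase goes up by 1.8 kcal/mol, from 18.2 kcal/mol to 20.0 kcal/mol. The substituted carbon at substituted nitrogen path is favoured over the substituted carbon at terminal nitrogen path, of the paths computed.

What sets the two transition states apart? Start with the overall progress of the forming bonds: the mean share of their change in bond order that the two forming bonds have made at the transition state of the substituted carbon at substituted nitrogen path, 23%, and that at the transition state of the substituted carbon at terminal nitrogen path, 21%, are about the same.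

Do the two new bonds on each path keep equal pace? On that measure, the synchronicity at the transition state of the substituted carbon at substituted nitrogen path, 0.91, is smaller than that at the transition state of the substituted carbon at terminal nitrogen path, 0.98.

Where do the transition states stand between the two ends of their paths? The transition state is early in both paths.

How is charge shared between the two alkyne carbons at each transition state? The optimised structure on the first path carries a charge of -0.01 e on C5 at the transition state of the substituted carbon at substituted nitrogen path and a charge of -0.22 e on C3. Its counterpart on the second path carries a charge of -0.04 e on C5 at the transition state of the substituted carbon at terminal nitrogen path and a charge of -0.19 e on C3.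

Do the two products differ in energy? Each holds the same substituents on a ring of the same five atoms, and they differ in which ring positions carry them. For these two ring products, the reaction energy in electronic energy between the separate, relaxed molecules of the two sides at ωB97M-V/def2-TZVP//B3LYP-D3(BJ)/def2-SVP in the gas phase on the substituted carbon at substituted nitrogen path, -76.3 kcal/mol, and that on the substituted carbon at terminal nitrogen path, -76.7 kcal/mol, are about the same.

The geometries come with barriers of their own: the barrier in electronic energy above the separated molecules at B3LYP-D3(BJ)/def2-SVP in the gas phase on the substituted carbon at substituted nitrogen path, 12.1 kcal/mol, is lower than that on the substituted carbon at terminal nitrogen path, 13.9 kcal/mol.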